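In `CC(C)(C)[C:8]1=[CH:6][CH2:1][N:2]=[N:3][CH2:7]1>>CC(C)(C)[C:8]([CH:6]=[CH2:1])=[CH2:7].[N:2]#[N:3]`, a tert-butyl group sits on C8, and this is the one substituent on the ring other than hydrogen. C8 is itself a reacting atom: in the reactant it carries the ring double bond to C6, and its remaining ring neighbour is C7. C6 bears one hydrogen. C1 and C7 are methylene groups, each with two hydrogens, and each is bonded to a nitrogen. N2 and N3 bear no substituent and are joined to each other by a double bond.

The step drawn here, read from left to right, is a retro-Diels-Alder loss of dinitrogen from a 3,6-dihydropyridazine to a diene.

What are the molecules at the two ends? The reactant `CC(C)(C)C1=CCN=NC1` holds one ring of six atoms: four carbons and two neighbouring nitrogens. The products are the open-chain diene `C=CC(=C)C(C)(C)C` and dinitrogen `N#N`. The two nitrogens leave as one molecule, and the four ring carbons stay bonded in a chain that keeps the tert-butyl group.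

Which bonds break? Two do: C1-N2 and C7-N3. Each is a single bond as drawn, from a methylene carbon to a nitrogen. No bond forms between atoms that were apart in the reactant, and no hydrogen moves.

What happens to the bonds that stay? C1-C6 rises to a double bond. C8-C7 rises to a double bond. C6-C8 drops to a single bond, and it then stands between the two double bonds of the diene. N3-N2 rises to a triple bond.

Where do the substituents end up? The tert-butyl group stays on C8, which is an inner carbon of the diene. C6, the other inner carbon, keeps its one hydrogen. C1 and C7 become the two methylene ends of the diene, each with its two hydrogens.

Are the two breaking bonds alike as drawn? They differ in their surroundings. C7 is bonded directly to C8, so the tert-butyl group sits next to C7. C1 is bonded to C6, so a carbon bearing hydrogen lies next to C1, and C6 stands between C1 and the substituted carbon.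

A bond's progress is the share made of its change in Wiberg bond order from end to end of the path; the energies, electronic, in the gas phase, at B3LYP-D3(BJ)/def2-SVP, count from the minimum at the reactant end of the path. The barrier comes to 11.2 kcal/mol, the reaction energy to -29.4 kcal/mol. The saddle point in numbers: C1-N2 1.85 Å (bond order 0.57) and C7-N3 1.85 Å (bond order 0.58). 40%: so far, on the mean, the two breaking bonds have come at the saddle point; over 274 steps of the class, computed alike, the median is 38%, and the middle eight tenths run from 35% to 41%: this step lies at the upper edge of that span, within a point of its end. Halved at the median of their reaction energies, -31.5 kcal/mol, these steps show a median of 38% at the saddle points of the more downhill half and of 39% in the other half: within a point of each other: in this class the two halves do not part; this step is of the less downhill half. From class to class: of the 87 classes computed alike, the third whose median reaction energies are the most downhill (-107.9 kcal/mol to -31.5 kcal/mol) has its classes' saddle points at a median of 27%, the middle third 39%, the third at the uphill end (-9.5 kcal/mol to +39.7 kcal/mol) 51%; this step's class, at -31.5 kcal/mol, is of the first third; for related steps textbooks know this direction, the more downhill the earlier the saddle point, as the Hammond postulate. A next step of this step's class has 3 points to allow for around the class's median: eight of ten or more of its steps keep within that.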